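The forecaster thought at once of a backside substitution at a methyl carbon. The drawn structures are `C[O-:8]` and `[CH3:2][Br:4]`, and the products are `C[O:8][CH3:2]` and `[Br-:4]`. O8 bears a formal negative charge, C2 bears three hydrogens and Br4, and two bonds change: O8-C2 forms and C2-Br4 breaks.

The forecaster reasoned that the oxygen anion would remain reactive in a polar aprotic medium, and it reasoned that the charge there would be only partly stabilised. The forecaster argued that the leaving atom could spread its charge over a large volume, so that its bond to carbon should stretch readily. From these two points a barrier of middling height above the complex was expected. The forecaster judged the attacking anion to be the stronger base of the two anions, so that the step should release much energy. It reasoned that such a release would move the transition state toward the reactant side. The bond to the leaving atom was expected to be only partly stretched there, and the forming bond was expected to stand beyond its final length. The forecaster concluded that the transition state should be early.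

Now to the calculation, beginning with names: partner A is `C[O-:8]`, which bears O8, and partner B is `[CH3:2][Br:4]`, which bears C2 and Br4. The course of the reaction is simple, for the path has a single stage. The optimised saddle point has an angle O8-C2-Br4 of 180° at the transition state and a single imaginary frequency of 386i cm-1.

The forming bond is taken up next. The optimised structure shows an O8-C2 distance of 2.32 Å at the transition state, which can be set beside an O8-C2 distance of 1.41 Å at the product end of the path. On that separation, the blind forecast of 2.10 Å for O8-C2 at the transition state is 0.22 Å shorter than the calculated value.

The breaking bond starts from a C2-Br4 distance of 1.97 Å at the reactant end of the path. At the saddle point the calculation finds a C2-Br4 distance of 2.22 Å at the transition state. The forecast of 2.40 Å for C2-Br4 is 0.18 Å longer than the calculated value.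

How far have the two bonds changed in electronic terms? A convention is needed here: bond orders are Wiberg bond orders in the IAO basis and charges are IAO charges, at B3LYP-D3(BJ)/ma-def2-SVP (with p functions on hydrogen). The analysis assigns a bond order of 0.23 for O8-C2 at the transition state and a bond order of 0.70 for C2-Br4. Expressed as progress, O8-C2 has covered 23% of the way to its product bond order, and C2-Br4 has covered 30% of the way to its product bond order. On average the two forming and breaking bonds stand at 26% of their change in bond order. As to the position of the saddle point along the path, the blind forecast that the transition state would be early holds: this is an early transition state.

The charges can be followed atom by atom. O8 goes from a charge of -1.01 e on O8 at the reactant end of the path to a charge of -0.86 e on O8 at the transition state. Br4 goes from a charge of -0.12 e on Br4 at the reactant end of the path to a charge of -0.43 e on Br4 at the transition state. For the fragments as wholes, partner A has given up 0.19 e of charge at the transition state.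

The energies remain, and they need a convention of their own: unless something else is named, an energy here is an electronic energy at ωB97M-V/def2-TZVP on geometries from B3LYP-D3(BJ)/ma-def2-SVP (with p functions on hydrogen) in a conductor-like polarizable continuum model of acetonitrile, and a barrier is counted from the complex of the two partners; the geometries were optimised in that medium too. Between the end points the computed path has a reaction energy in electronic energy between the minima at the two ends of the path at ωB97M-V/def2-TZVP//B3LYP-D3(BJ)/ma-def2-SVP (with p functions on hydrogen) in a conductor-like polarizable continuum model of acetonitrile that comes to -54.0 kcal/mol. A decomposition of the climb from the free molecules is available: the 0.1 kcal/mol of electronic energy to distort partner A, the 7.5 kcal/mol of electronic energy to distort partner B and the electronic interaction energy of -4.9 kcal/mol between them add up to the barrier of 2.7 kcal/mol in electronic energy above the separated molecules at B3LYP-D3(BJ)/ma-def2-SVP (with p functions on hydrogen) in a conductor-like polarizable continuum model of acetonitrile. From the complex, the calculation gives a 5.2 kcal/mol barrier in electronic energy above the complex of the two partners at ωB97M-V/def2-TZVP//B3LYP-D3(BJ)/ma-def2-SVP (with p functions on hydrogen) in a conductor-like polarizable continuum model of acetonitrile. For this height, the blind forecast of 12.0 kcal/mol for the barrier in electronic energy above the complex of the two partners at ωB97M-V/def2-TZVP//B3LYP-D3(BJ)/ma-def2-SVP (with p functions on hydrogen) in a conductor-like polarizable continuum model of acetonitrile lies 6.8 kcal/mol over the calculated value.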